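A: Start from `O[C@H:2]([C:8]#[N:5])[CH:3]=[O:4]`. C2 carries a hydroxyl group, the cyano group through C8, and the formyl group through C3. H3 sits on C3, and O4 is the formyl oxygen.
B: And the products?
A: `[C-:3]#[O+:4]` and `[NH:5]=[C:8]=[CH:2]O`. So C2-C3 breaks and C3-H3 breaks, which sets C3 and O4 free as carbon monoxide. H3 ends on the cyano nitrogen, so N5-H3 forms.
B: What becomes of the rest of the chain?
A: As drawn, C8-N5 drops to a double bond and C2-C8 rises to a double bond, while C3-O4 rises to a triple bond in the carbon monoxide. The hydroxyl group stays on C2 throughout.
B: All in the same step. What does the saddle point look like?
A: Five of the six named atoms form a ring at the saddle point, and one bond that changes lies outside that ring.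
B: Which geometries are we speaking of?
A: The saddle point and the minima on both sides were optimised at B3LYP-D3(BJ)/def2-SVP; every other level is a single point on those structures.
B: Then the questions. How high is the barrier at the level of the geometries, and how far does the number differ at the other levels?
A: The convention comes ahead of the energies: unless something else is named, an energy here is an electronic energy at B3LYP-D3(BJ)/def2-SVP in the gas phase, and a barrier is counted from the minimum at the reactant end of the path.
B: Go on.
A: For this loss of carbon monoxide, the barrier in electronic energy above the minimum at the reactant end of the path in the gas phase, always with the saddle point and the minima on both sides as optimised at B3LYP-D3(BJ)/def2-SVP, comes to 51.0 kcal/mol at B3LYP-D3(BJ)/def2-SVP, 51.4 kcal/mol at B3LYP/def2-SVP and 55.2 kcal/mol at ωB97M-V/def2-TZVP.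
B: Take the dispersion term by itself.
A: Here, at B3LYP-D3(BJ)/def2-SVP, in electronic energy, the D3(BJ) dispersion term moves the barrier, counted from the minimum at the reactant end of the path, by 0.4 kcal/mol, which counts as about the same.
B: And the remaining level?
A: For that one, going from B3LYP-D3(BJ)/def2-SVP to ωB97M-V/def2-TZVP//B3LYP-D3(BJ)/def2-SVP, in electronic energy in the gas phase, raises the barrier, counted from the minimum at the reactant end of the path, by 4.2 kcal/mol.
B: What of the reaction energy, beginning with the level of the geometries?
A: The calculation finds a 27.7 kcal/mol reaction energy in electronic energy between the minima at the two ends of the path at B3LYP-D3(BJ)/def2-SVP in the gas phase.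
B: With the dispersion term left out?
A: Then it comes to a 26.7 kcal/mol reaction energy in electronic energy between the minima at the two ends of the path at B3LYP/def2-SVP//B3LYP-D3(BJ)/def2-SVP in the gas phase.
B: And at the last level?
A: There the two ends of the path are separated by a 25.3 kcal/mol reaction energy in electronic energy between the minima at the two ends of the path at ωB97M-V/def2-TZVP//B3LYP-D3(BJ)/def2-SVP in the gas phase.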